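Look first at what is drawn: `Cl[C:9]1=[C:3](C2OCCO2)[O:10][C:4](=[O:8])[C:2]1=[O:1]>>[O+:8]#[C-:4].Cl[C:9]([C:3](C1OCCO1)=[O:10])=[C:2]=[O:1]`. The ring of the reactant has five atoms: C9, C3, O10, C4 and C2. Chlorine sits on C9 and a dioxolanyl group sits on C3. O10 is the ring oxygen between C3 and C4, while C4 carries the carbonyl oxygen O8 and C2 carries the carbonyl oxygen O1. C4 and C2 are bonded to each other. Two bonds must break: O10-C4 and C4-C2. Those two breaks release C4 with O8 as carbon monoxide, and C4-O8 rises to a triple bond. In the remaining chain, C9-C3 drops to a single bond, O10-C3 rises to a double bond and C2-C9 rises to a double bond. Chlorine stays on C9, and the dioxolanyl group stays on C3.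

The step drawn here, read from left to right, is a loss of carbon monoxide from a furan-2,3-dione to an alpha-oxoketene.

A drawing settles none of the energetics, so what has to be known? How high is the saddle point between the two sides? From which point is that height counted? What becomes of the number when the level of theory changes? And where does the step end in energy?

Before any height can be quoted, its terms have to be fixed. Energies are given in electronic energy at ωB97M-V/def2-TZVP//B3LYP-D3(BJ)/def2-SVP in the gas phase, unless something else is named, and a barrier is counted from the reactant at its lowest located minimum. On those terms the calculation finds a 30.4 kcal/mol barrier in electronic energy above the reactant at its lowest located minimum at ωB97M-V/def2-TZVP//B3LYP-D3(BJ)/def2-SVP in the gas phase.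

A height means nothing until its zero is named. This step has one reactant, `O=C1OC(C2OCCO2)=C(Cl)C1=O`. The path also has a minimum of its own at its reactant end, and a count can start from there. That second count brings a 30.4 kcal/mol barrier in electronic energy above the minimum at the reactant end of the path at ωB97M-V/def2-TZVP//B3LYP-D3(BJ)/def2-SVP in the gas phase.

What happens to the height when the geometries stay and only the energy evaluation changes? On the geometries optimised at B3LYP-D3(BJ)/def2-SVP, the saddle point's and those of the minima on both sides, the barrier in electronic energy above the reactant at its lowest located minimum in the gas phase comes to 30.1 kcal/mol at B3LYP-D3(BJ)/def2-SVP, 27.2 kcal/mol at B3LYP-D3(BJ)/def2-TZVP, 30.1 kcal/mol at M06-2X/6-311+G(d,p), 32.8 kcal/mol at M06-2X/6-31G(d) and 30.4 kcal/mol at ωB97M-V/def2-TZVP. Each figure can then be set against the level of the geometries, one comparison at a time. In electronic energy in the gas phase, the change from B3LYP-D3(BJ)/def2-SVP to B3LYP-D3(BJ)/def2-TZVP//B3LYP-D3(BJ)/def2-SVP lowers the barrier, counted from the reactant at its lowest located minimum, by 2.9 kcal/mol. Likewise, in electronic energy in the gas phase, the change from B3LYP-D3(BJ)/def2-SVP to M06-2X/6-31G(d)//B3LYP-D3(BJ)/def2-SVP raises the barrier, counted from the reactant at its lowest located minimum, by 2.7 kcal/mol. In the third comparison, in electronic energy in the gas phase, the change from B3LYP-D3(BJ)/def2-SVP to M06-2X/6-311+G(d,p)//B3LYP-D3(BJ)/def2-SVP moves the barrier, counted from the reactant at its lowest located minimum, by 0.0 kcal/mol, which counts as about the same.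

That leaves the final question: where does the step lead? The step ends with a 15.8 kcal/mol reaction energy in electronic energy between the minima at the two ends of the path at ωB97M-V/def2-TZVP//B3LYP-D3(BJ)/def2-SVP in the gas phase. It also carries a 21.2 kcal/mol reaction energy in electronic energy between the minima at the two ends of the path at B3LYP-D3(BJ)/def2-SVP in the gas phase.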